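`[H]/N=C(\C=O)O[C:4](=C)[N+:2]#[C-:9]`

Two bonds have to change hands in this step: C4-N2 breaks and C4-C9 forms. The reactant `[H]/N=C(\C=O)O[C:4](=C)[N+:2]#[C-:9]` carries an isocyano group on C4, a carbon that also bears a terminal methylene group and the oxygen of an imidate-type ester linkage. N2 is drawn with a formal positive charge and the terminal carbon C9 with a formal negative one. In the product `[H]/N=C(\C=O)O[C:4](=C)[C:9]#[N:2]` the same two atoms are still joined by a triple bond as drawn, but the unit is turned round, C9 is attached to C4, and both formal charges are gone. The remainder of the molecule, the imine, the aldehyde and the ether oxygen, is drawn identically on both sides.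

At the saddle point the reacting atoms C4, N2 and C9 form a ring of three atoms. The step is thus a migration of C4 from one end of the two-atom unit to the other, within one molecule.

What a review can ask of such a case is limited and specific. How high is the barrier for this migration, and how does the number move when the level is changed while the structures are kept? A convention is needed at this point: the level is B3LYP-D3(BJ)/def2-SVP in the gas phase and the energies are given in electronic energy, unless something else is named; a barrier is counted from the minimum at the reactant end of the path. The saddle point and both minima were optimised only at that level, and every other entry is a single-point evaluation on those structures.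

For the whole series, on the geometries optimised at B3LYP-D3(BJ)/def2-SVP, the saddle point's and those of the minima on both sides, the barrier in electronic energy above the minimum at the reactant end of the path in the gas phase comes to 40.9 kcal/mol at B3LYP-D3(BJ)/def2-SVP, 40.7 kcal/mol at B3LYP/def2-SVP, 37.0 kcal/mol at M06-2X/def2-TZVP and 36.2 kcal/mol at ωB97M-V/def2-TZVP. The comparison begins with the level of closest name, where going from B3LYP-D3(BJ)/def2-SVP to B3LYP/def2-SVP//B3LYP-D3(BJ)/def2-SVP, in electronic energy in the gas phase, moves the barrier, counted from the minimum at the reactant end of the path, by 0.2 kcal/mol, which counts as about the same. Next in the series, going from B3LYP-D3(BJ)/def2-SVP to M06-2X/def2-TZVP//B3LYP-D3(BJ)/def2-SVP, in electronic energy in the gas phase, lowers the barrier, counted from the minimum at the reactant end of the path, by 4.0 kcal/mol. For the remaining level, going from B3LYP-D3(BJ)/def2-SVP to ωB97M-V/def2-TZVP//B3LYP-D3(BJ)/def2-SVP, in electronic energy in the gas phase, lowers the barrier, counted from the minimum at the reactant end of the path, by 4.8 kcal/mol.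

How does the reaction energy respond to the same changes of level? The optimisation level yields a -17.5 kcal/mol reaction energy in electronic energy between the minima at the two ends of the path at B3LYP-D3(BJ)/def2-SVP in the gas phase. Its counterpart of closest name returns a -17.7 kcal/mol reaction energy in electronic energy between the minima at the two ends of the path at B3LYP/def2-SVP//B3LYP-D3(BJ)/def2-SVP in the gas phase. The third level in the series shows a -17.3 kcal/mol reaction energy in electronic energy between the minima at the two ends of the path at M06-2X/def2-TZVP//B3LYP-D3(BJ)/def2-SVP in the gas phase. The series closes with a -17.8 kcal/mol reaction energy in electronic energy between the minima at the two ends of the path at ωB97M-V/def2-TZVP//B3LYP-D3(BJ)/def2-SVP in the gas phase.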